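`C1CO[B:7]([CH2:6][C:5]#[CH:2])O1.CC(C)(F)[CH:4]=[O:3]`

I start with the ring. Six atoms make it up: C2, C5, C6, B7, O3 and C4. I write the reaction down as drawn: `C1CO[B:7]([CH2:6][C:5]#[CH:2])O1.CC(C)(F)[CH:4]=[O:3]>>CC(C)(F)[C@H:4]([CH:2]=[C:5]=[CH2:6])[O:3][B:7]1OCCO1`. As drawn, from left to right, this step is a propargylboration of an aldehyde, in which the far end of the triple bond takes the carbonyl carbon over a ring of six.

I read the left side atom by atom. B7 sits in a ring with two oxygens and carries C6, a methylene carbon. C6 is joined to C5, and C5 holds the triple bond to C2, the terminal carbon. In the partner, C4 is the carbonyl carbon, double bonded to O3. C4 also carries a carbon with one fluorine and two methyl groups. Now the right side. C2 is bonded to C4. O3 is bonded to B7. C6 is a terminal methylene in a chain of three carbons, with C5 in the middle. B7 stays in its ring.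

So two bonds form, C2-C4 and B7-O3, and one breaks, C6-B7. C5-C6 rises to a double bond, and C2-C5 drops from a triple to a double bond. O3-C4 drops to a single bond. I commit to that reading and keep these labels in hand. What I lack is the energy and the order of events. I settle my terms. Unless something else is named, barriers are counted from the complex of the two partners and given in electronic energy, in the gas phase, at B3LYP-D3(BJ)/def2-SVP. Bond orders are Wiberg bond orders in the IAO basis.

The three bonds to watch are C2-C4, B7-O3 and C6-B7. 1% of the way along the stretch of the path in which the bonds change, the electronic energy at B3LYP-D3(BJ)/def2-SVP in the gas phase lies 2.7 kcal/mol above the complex of the two partners; C2-C4 measures 2.99 Å (bond order 0.02), B7-O3 measures 2.19 Å (0.17), C6-B7 measures 1.59 Å (0.92).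

Where does the transition state lie? The transition state is reached at 56% of the stretch of the path in which the bonds change. Is it early or late? Early or late is judged here by the bond orders: on average the three forming and breaking bonds have come 38% of their way at the transition state (early under 40%, late over 60%), which makes it early; the place on the way, in per cent of the stretch, is a second measure. How high is it? The calculation gives a 9.2 kcal/mol barrier above the complex of the two partners, in electronic energy at B3LYP-D3(BJ)/def2-SVP in the gas phase. Beside it stands an 11.2 kcal/mol barrier above the complex of the two partners, in electronic energy at ωB97M-V/def2-TZVP//B3LYP-D3(BJ)/def2-SVP in the gas phase.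

Do the bonds change together or one after the other? Along the path C6-B7 lags behind B7-O3. Along the path the bonds change in one stage. How far along the stretch do B7-O3 and C6-B7 each reach their midpoint? B7-O3 is half changed at 44% of the stretch of the path in which the bonds change, and C6-B7 is half changed at 70% of that stretch.

I return to C2-C4, B7-O3 and C6-B7 once more. 98% of the way along the stretch of the path in which the bonds change, the electronic energy at B3LYP-D3(BJ)/def2-SVP in the gas phase lies 21.4 kcal/mol below the complex of the two partners; C2-C4 measures 1.54 Å (bond order 0.94), B7-O3 measures 1.37 Å (1.08), C6-B7 measures 2.39 Å (0.10).

The point at 98% of that stretch is not the path's end: its energy stands 16.8 kcal/mol above the minimum at the product end of the path. The step has a reaction energy that comes to -38.2 kcal/mol between the minima at the two ends of the path, in electronic energy at B3LYP-D3(BJ)/def2-SVP in the gas phase.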